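At the reactant end of the path stand `C=C/C=[N+](/[CH2-])C` and `CC#CC=O`, two separate molecules. With labels on the reacting atoms, the step is `C=C/[CH:6]=[N+:3](\C)[CH2-:5].C[C:7]#[C:8]C=O>>C=C[C@@H:6]1[N:3](C)[CH2:5][C:8](C=O)=[C:7]1C`. As drawn, from left to right, this step is a 1,3-dipolar cycloaddition of an azomethine ylide to an alkyne.

In the ylide, N3 carries a formal positive charge, a methyl group and a double bond to C6; its other neighbour is C5, a methylene end with a formal negative charge. C6 bears a vinyl group and one hydrogen. In the alkyne, a triple bond joins C7 and C8; C7 bears a methyl group and C8 an aldehyde group. Two bonds form: C6-C7 joins the vinyl-bearing carbon to the methyl-bearing alkyne carbon, and C5-C8 joins the methylene end to the aldehyde-bearing alkyne carbon. C6-N3 drops to a single bond, and C7-C8 drops from a triple to a double bond. The product holds a five-membered ring with one nitrogen, N3, and one carbon-carbon double bond, between C7 and C8. C5 sits in that ring as a methylene group between N3 and C8, and C6 sits between N3 and C7 as a stereocentre that keeps the vinyl group. N3 is neutral in the product and keeps its methyl group.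

For the energies along the path, barriers are counted from the complex of the two partners; unless something else is named they are given in electronic energy, in the gas phase, at B3LYP-D3(BJ)/def2-SVP. Throughout, by bond order is meant the Wiberg bond order in the IAO basis. The atoms to watch are the pairs C6 and C7, C5 and C8: the point at 2% of the stretch of the path in which the bonds change has an electronic energy at B3LYP-D3(BJ)/def2-SVP in the gas phase of 2.7 kcal/mol above the complex of the two partners, with 2.70 Å for C6-C7 (bond order 0.10), 2.74 Å for C5-C8 (0.06).

Where does the transition state lie? 25% of the stretch of the path in which the bonds change lies before the transition state. And how far have the forming bonds changed there? The two forming bonds have made 21% of their change in bond order at the transition state, on average: by that measure (under 40% early, over 60% late) it is early; where it lies on the way, in per cent of the stretch, is another measure. How high is the barrier? The calculation gives a 4.9 kcal/mol barrier at B3LYP-D3(BJ)/def2-SVP in the gas phase, in electronic energy, above the complex of the two partners. Beside it stands a 3.4 kcal/mol barrier at ωB97M-V/def2-TZVP//B3LYP-D3(BJ)/def2-SVP in the gas phase, in electronic energy, above the complex of the two partners. The path runs in one stage.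

Then C6-C7 and C5-C8 are the bonds to read again: the point at 99% of the stretch of the path in which the bonds change has an electronic energy at B3LYP-D3(BJ)/def2-SVP in the gas phase of 46.6 kcal/mol below the complex of the two partners, with 1.56 Å for C6-C7 (bond order 0.94), 1.54 Å for C5-C8 (0.95). From the point at 99% of that stretch the energy has 20.7 kcal/mol yet to fall to the minimum at the product end of the path. The step comes out with a -67.3 kcal/mol reaction energy at B3LYP-D3(BJ)/def2-SVP in the gas phase, in electronic energy, between the minima at the two ends of the path.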